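`FC(F)(F)c1ccc(-c2cc[c:1]([N:9]=[N+:4]=[N-:7])[n:5]c2)cc1`

Bond to be made: N5-N7, from the pyridine ring nitrogen to the terminal nitrogen of the azide. Bond to be broken: none, as drawn. The whole step, with labels: `FC(F)(F)c1ccc(-c2cc[c:1]([N:9]=[N+:4]=[N-:7])[n:5]c2)cc1>>FC(F)(F)c1ccc(-c2cc[c:1]3[n:9][n:4][n:7][n:5]3c2)cc1`.

The reactant is `[N-:7]=[N+:4]=[N:9][c:1]1ccc(-c2ccc(C(F)(F)F)cc2)c[n:5]1`, a pyridine ring joined to a benzene ring by a carbon-carbon single bond. The azide sits on C1, the ring carbon directly bonded to N5. Its chain runs from C1 through N9 and N4 to N7: N9 is bonded to C1, N4 is the central nitrogen with the formal plus charge, and N7 is the terminal nitrogen with the formal minus charge. N5 and N9 both sit on C1, so joining N5 to N7 closes a ring made of C1, N9, N4, N7 and N5.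

Neighbours next. C1 carries the azide and has a ring CH as its other carbon neighbour. N5 also has a ring CH beside it, and that CH is bonded to the carbon bearing the aryl group. This carbon is para to C1. The aryl group is a benzene ring with a trifluoromethyl group para to the link between the two rings. Neither the aryl group nor the trifluoromethyl group sits directly on a reacting atom.

The product is `FC(F)(F)c1ccc(-c2ccc3nnnn3c2)cc1`, an isomer of the reactant. It is a bicycle: a five-membered tetrazole ring, with four nitrogens and one carbon, fused to the six-membered pyridine-derived ring. With labels it is `FC(F)(F)c1ccc(-c2cc[c:1]3[n:9][n:4][n:7][n:5]3c2)cc1`. C1 and N5 are the two fusion atoms, and the product is drawn with no formal charges. The aryl group stays on the same ring carbon, para to C1, and the trifluoromethyl group stays on the benzene ring, para to the link.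

A card of this reaction's class is counted over 53 reactions that we have computed ourselves, each with a path that joins its two ends; each is, as drawn, an azide-tetrazole ring closure; all of them start from a 2-azidopyridine with a group at position 5. At ωB97M-V/def2-TZVP//B3LYP-D3(BJ)/def2-SVP in the gas phase, all energies are electronic; a barrier counts from the minimum at the reactant end of the path. From 19.9 kcal/mol to 20.5 kcal/mol run the middle eight tenths of the card's barriers; the median of all is 20.2 kcal/mol. How far such an estimate carries, the members show: left out in turn and given the median of the others, they are missed by 0.2 kcal/mol on the mean; for 100% of them the estimate lies within two kcal/mol. Left out in its turn, this reaction is given 20.2 kcal/mol. The calculation gives a barrier of 20.4 kcal/mol. That lies at the upper edge of the span of the card's middle eight tenths. The estimate is 0.2 kcal/mol too low; this miss is about as large as the card's mean error, 0.2 kcal/mol. At the saddle point, for N5-N7 the card's middle eight tenths run from 1.97 Å to 1.98 Å, the card's estimate is 1.98 Å, the calculated length 1.97 Å. As judged by how far its bonds have changed, the saddle point is early.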